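`Br[C:9]#[N+:6][O-:7].CC[C:5](C)=[CH2:4]>>CC[C@@:5]1(C)[C:9](Br)=[N:6][O:7][CH2:4]1`

`FC(F)(F)[C:9]#[N+:6][O-:7].CC[C:5](C)=[CH2:4]>>CC[C@@:5]1(C)[C:9](C(F)(F)F)=[N:6][O:7][CH2:4]1`

The two reactions shown share their class: either one, taken from left to right as drawn, is a 1,3-dipolar cycloaddition of a nitrile oxide to an alkene.

Both the bromo member and the trifluoromethyl member start from the same alkene, in which C4 is a methylene end doubly bonded to C5, and C5 carries a methyl and an ethyl group. In each member the left-hand side holds two separate molecules: that alkene and a nitrile oxide with the chain C9, N6, O7, a formal positive charge on N6 and a formal negative charge on O7. The right-hand side of each member holds one molecule, a five-membered ring of C9, N6, O7, C4 and C5 that carries no formal charges. The bonds found on the right-hand side alone are C9-C5 and O7-C4, both new. C5-C4 drops to a single bond. C9-N6, a triple bond on the left-hand side, is a double bond on the right-hand side. The one group that differs stands on C9: a bromine atom in the bromo member, and in the trifluoromethyl member a trifluoromethyl group bound through its own carbon. On the left-hand side C9 is the end of the nitrile oxide chain; on the right-hand side it is the ring atom between N6 and C5. On both sides the group sits directly on an atom whose bonds change.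

The same structures, those optimised at B3LYP-D3(BJ)/def2-SVP, are used at both levels; a reaction energy is, for both members, the difference between the separate, relaxed molecules of the two sides, left-hand side subtracted from right-hand side; gas phase and electronic energy are common to the four reaction energies; lower means further towards the negative; at 1.0 kcal/mol or less apart, two reaction energies are too close to call.

The bromo member's reaction energy at M06-2X/def2-TZVP amounts to -53.8 kcal/mol, the trifluoromethyl member's to -52.5 kcal/mol, so that the bromo member lies 1.3 kcal/mol lower.

For the reaction energy at ωB97M-V/def2-TZVP the calculation returns -57.4 kcal/mol for the bromo member and -55.2 kcal/mol for the trifluoromethyl member, so that the bromo member lies 2.2 kcal/mol lower.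

Subtracting the bromo member's reaction energy from the trifluoromethyl member's gives the energy of a formal exchange: the trifluoromethyl member's reaction forwards, the bromo member's backwards.

The step from M06-2X/def2-TZVP to ωB97M-V/def2-TZVP changes the reaction energy of the bromo member by -3.6 kcal/mol and that of the trifluoromethyl member by -2.7 kcal/mol; the difference between the two changes by 0.9 kcal/mol, from +1.3 kcal/mol to +2.2 kcal/mol.

Within the class (865 counted pairs from 961 reactions), a reaction energy shifts by 4.3 kcal/mol in the median, a difference by 0.3 kcal/mol (sizes only); eight in ten differences change by 0.7 kcal/mol at most; a lower member is named at M06-2X/def2-TZVP in 595 pairs; at ωB97M-V/def2-TZVP that member stays lower in 561, gives way in none, and the call is too close in 34; this pair is part of that count.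

Looking ahead to the next pair of this class, take the difference as it stands at M06-2X/def2-TZVP and use that value at ωB97M-V/def2-TZVP: eight pairs out of ten stay within 0.7 kcal/mol; in 561 of the 595 ranked pairs the lower member stays the same; single reaction energies are shifted at least twice as much, 4.3 kcal/mol against 0.3 kcal/mol in the median; the counts compare one setting with the other and give no verdict on either level.

Carried over unchanged, this pair's difference would be off by 0.9 kcal/mol, outside the 0.7 kcal/mol allowed; the bromo member stays the lower member, at M06-2X/def2-TZVP and at ωB97M-V/def2-TZVP.

How often such an estimate holds was counted on some computed cases of the class; for further cases it may hold less often.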